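Student: When someone quotes "the barrier" for this cycloaddition, which number do they mean?

Tutor: Let us begin with the drawn structures. The diene is `CS[c:2]1o[cH:3][cH:1][cH:5]1`, a five-membered ring with one oxygen. C2 carries a methylthio group and is bonded to the ring oxygen; C3, on the other side of that oxygen, carries only hydrogen. The partner is `C/[CH:6]=[CH:4]/C=O`. Its C6 bears a methyl group and its C4 bears the aldehyde group. The new bonds are C2-C6 and C3-C4. C2-C5, C1-C3 and C6-C4 each drop to a single bond, while C5-C1 rises to a double bond. The reacting atoms form a ring of six atoms at the transition state, which is exo, with the enal s-cis. The product is `CS[C@]12C=C[C@H](O1)[C@H](C=O)[C@H]2C`, with the oxygen as a bridge.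

The forecaster reasoned that the methylthio group would feed electron density into the diene and make it react more readily with the enal. It expected the methyl group on C6 to add something to the climb. The forecaster thought that the s-cis form of the enal would cost a little at the start. It also reasoned that the diene ring would give up its cyclic stabilisation, so that the barrier should exceed that of an ordinary diene and the energy released should stay moderate.

Before any energy, the convention: what follows is electronic energy at ωB97M-V/def2-TZVP on geometries from B3LYP-D3(BJ)/def2-SVP in the gas phase wherever nothing else is named, with each barrier counted from the separated molecules. For the approach of the two molecules to the saddle point, the calculation finds a 20.8 kcal/mol barrier in electronic energy above the separated molecules at ωB97M-V/def2-TZVP//B3LYP-D3(BJ)/def2-SVP in the gas phase. The blind forecast of 24.0 kcal/mol for the barrier in electronic energy above the separated molecules at ωB97M-V/def2-TZVP//B3LYP-D3(BJ)/def2-SVP in the gas phase came out 3.2 kcal/mol too high. The product side comes with a reaction energy in electronic energy between the separate, relaxed molecules of the two sides at ωB97M-V/def2-TZVP//B3LYP-D3(BJ)/def2-SVP in the gas phase that comes to -11.6 kcal/mol. On that quantity, the blind forecast of -12.0 kcal/mol for the reaction energy in electronic energy between the separate, relaxed molecules of the two sides at ωB97M-V/def2-TZVP//B3LYP-D3(BJ)/def2-SVP in the gas phase came out 0.4 kcal/mol too low, which counts as a hit.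

Now keep the geometries and change only the level. On the geometries optimised at B3LYP-D3(BJ)/def2-SVP, the saddle point's and those of the minima on both sides, the barrier in electronic energy above the separated molecules in the gas phase comes to 16.6 kcal/mol at B3LYP-D3(BJ)/def2-SVP, 16.9 kcal/mol at B3LYP-D3(BJ)/6-31G(d), 18.3 kcal/mol at M06-2X/6-311+G(d,p), 21.6 kcal/mol at ωB97X-D/6-311+G(d,p) and 20.8 kcal/mol at ωB97M-V/def2-TZVP. Each can be held against the geometry's own level. Set against B3LYP-D3(BJ)/def2-SVP, B3LYP-D3(BJ)/6-31G(d)//B3LYP-D3(BJ)/def2-SVP moves the barrier, counted from the separated molecules, by 0.4 kcal/mol, which counts as about the same, both in electronic energy in the gas phase. Next, set against B3LYP-D3(BJ)/def2-SVP, M06-2X/6-311+G(d,p)//B3LYP-D3(BJ)/def2-SVP raises the barrier, counted from the separated molecules, by 1.7 kcal/mol, both in electronic energy in the gas phase. Finally, set against B3LYP-D3(BJ)/def2-SVP, ωB97X-D/6-311+G(d,p)//B3LYP-D3(BJ)/def2-SVP raises the barrier, counted from the separated molecules, by 5.1 kcal/mol, both in electronic energy in the gas phase.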